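I start with the drawing, and I take it atom by atom. The step is `[cH:6]1[cH:8][cH:3][n:7][n:5][cH:11]1.CO/[CH:2]=[CH:1]/C=O>>CO[C@@H:2]1[C@@H:3]2[CH:8]=[CH:6][C@@H:11]([N:5]=[N:7]2)[C@H:1]1C=O`. One partner is the ring `[cH:6]1[cH:8][cH:3][n:7][n:5][cH:11]1`. It has six ring atoms. Two of them, N7 and N5, are nitrogens bonded to each other. C3 sits next to N7. C11 sits next to N5. Each of these two carbons carries one hydrogen and no other group. C8 is bonded to C3, C6 is bonded to C11, and C8 and C6 are bonded to each other. The other partner is `CO/[CH:2]=[CH:1]/C=O`. Its double bond joins C2 and C1. C2 carries the methoxy group. C1 carries the formyl group.

As drawn, from left to right, this step is a Diels-Alder reaction of an azine with an alkene or allene.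

Now I pair the atoms by reading the product, `CO[C@H:2]1[C@H:1](C=O)[C@H:11]2[CH:6]=[CH:8][C@@H:3]1[N:7]=[N:5]2`. C3 goes to C2, so C3-C2 forms. C11 goes to C1, so C11-C1 forms. Two bonds form and none breaks. The methoxy group ends up on the carbon bonded to C3, and the formyl group on the carbon bonded to C11. The rest I read off as well. C2-C1 drops to a single bond. N7-N5 rises to a double bond. C6-C8 rises to a double bond. C3-N7 and N5-C11 drop to single bonds. C8-C3 and C6-C11 drop to single bonds. That is what the drawing tells me. It leaves open how high the climb is and where the transition state lies along it. I commit to nothing on those yet.

Now the terms I work in. For the energies, here the level is B3LYP-D3(BJ)/def2-SVP in the gas phase, energies are told in electronic energy and a barrier is measured from the complex of the two partners, save where something else is named. For the bonds, by bond order is meant the Wiberg bond order in the IAO basis.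

I follow the path from the reactant end. I keep my eyes on two pairs of atoms, C3 with C2 and C11 with C1. 3% of the way along the stretch of the path in which the bonds change, the electronic energy at B3LYP-D3(BJ)/def2-SVP in the gas phase lies 16.5 kcal/mol above the complex of the two partners; C3-C2 measures 2.58 Å (bond order 0.06), C11-C1 measures 2.56 Å (0.05).

Where does the transition state lie? 58% of the stretch of the path in which the bonds change lies before the transition state.

How high does that saddle point stand? The calculation finds a 37.9 kcal/mol barrier above the complex of the two partners, in electronic energy at B3LYP-D3(BJ)/def2-SVP in the gas phase. Beside it stands a 38.6 kcal/mol barrier above the complex of the two partners, in electronic energy at ωB97M-V/def2-TZVP//B3LYP-D3(BJ)/def2-SVP in the gas phase.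

How far have the forming bonds come there? The two forming bonds have made 50% of their change in bond order at the transition state, on average: by that measure (under 40% early, over 60% late) it is central; where it lies on the way, in per cent of the stretch, is another measure.

I return to the same atoms, C3, C2, C11 and C1. 75% of the way along the stretch of the path in which the bonds change, the electronic energy at B3LYP-D3(BJ)/def2-SVP in the gas phase lies 33.0 kcal/mol above the complex of the two partners; C3-C2 measures 1.92 Å (bond order 0.65), C11-C1 measures 1.85 Å (0.70).

From the point at 75% of that stretch the energy has 19.4 kcal/mol yet to fall to the minimum at the product end of the path. The calculation puts the step at a reaction energy that comes to 13.6 kcal/mol between the minima at the two ends of the path, in electronic energy at B3LYP-D3(BJ)/def2-SVP in the gas phase. With the geometries unchanged, a better level, ωB97M-V/def2-TZVP, gives this step a reaction energy of +6.6 kcal/mol.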